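What could the forecaster see, and what stayed hidden from it? It had the drawn structures and the list of bonds that change, and it had no number from any calculation. The reaction as drawn is `[NH+:7]1(CCCC1)[C@@](OC)(c1c(=O)n2c(/C(CC[C@H]2C)=N/Nc2ccc(-c3ccccc3)cc2)nc1)[O-:10].[O:2]=[c:8]1cccc[nH:1]1>>c1ccc(-c2ccc(N/N=C3\CC[C@H](n4c(=O)c(cnc34)[C@]([OH:10])(OC)[N:7]3CCCC3)C)cc2)cc1.c1[n:1][c:8](ccc1)[OH:2]`. What happens here is a proton relay via 2-pyridone that turns a zwitterionic tetrahedral adduct into the neutral form. The drawing alone gives this much. In the substrate, one carbon bears the methoxy group, the negatively charged O10 and the positively charged N7, and N7 carries H7. In the pyridone, N1 carries H1 and O2 stands on C8. O10-H1 and H7-O2 form; N7-H7 and N1-H1 break.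

What the drawing cannot give is how much this costs, or where the two protons stand at the saddle point. The forecaster reasoned that charge separation on neighbouring atoms would be costly in the gas phase. It pictured the pyridone bridging N7 and O10 in a cyclic array. It expected the barrier to arise from compression of the heavy atoms in that ring and from no true bond-breaking cost. The forecaster reasoned that O10 would be a far stronger base than the pyridone nitrogen, so H1 should move early and easily. O10-H1 should then be only slightly longer than a normal hydroxyl bond. The pyridone should then pull H7 from N7, and H7 should stay nearer N7. H7-O2 should be the less formed of the two new bonds. The forecaster guessed one value for the barrier and one length for each of these two bonds.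

Before any energy can be read, its terms must be known. The geometries and energies are those of a neural network potential named OrbMol v2. The zero is the starting minimum, with gas-phase electronic energy; at the start of the path the molecules form one complex.

How high is the step? The calculation yields a barrier of 6.0 kcal/mol. The blind guess of 2.5 kcal/mol for the barrier lies 3.5 kcal/mol under the calculated value. And what separates the two sides in energy? The balance is a reaction energy of -3.2 kcal/mol from start to end of the path, the products lying together as one complex. Just one starting arrangement and conformer of the partners was followed.

Now the protons, and for those a yardstick is needed. The optimised reactant side has N1-H1 measuring 1.05 Å in the path's first minimum and N7-H7 measuring 1.04 Å at the path's reactant end. The product side has an O10-H1 distance of 0.99 Å at the end of the path and H7-O2 measuring 0.99 Å at the product end of the path. One more convention is needed before the bonds can be graded: GFN2-xTB supplied the bond orders, of Wiberg's kind.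

What holds H1 at the transition state? Its two bonds show N1-H1 with a bond order of 0.34 at the saddle and O10-H1 with a bond order of 0.52. On the oxygen side the structure has O10-H1 measuring 1.14 Å in the transition structure. The forecast of 1.08 Å for O10-H1 is 0.06 Å shorter than the calculated value.

And what holds H7? The computed structure gives N7-H7 with a bond order of 0.64 and H7-O2 with a bond order of 0.24, and in the pyridone it gives O2-C8 with a bond order of 1.38. Comparing the two bonds to nitrogen, N1-H1 in the transition structure, 1.37 Å, is longer than N7-H7, 1.13 Å. The last distance to ask about is H7-O2 measuring 1.44 Å at the saddle point. The guess of 1.35 Å for H7-O2 is 0.09 Å shorter than the calculated value. The potential approximates ωB97M-V/def2-TZVPD. A shift fitted to DFT on steps of this kind lowered the energy of the saddle point by three tenths of a kcal/mol. Zero-point energy is not part of the electronic energies, and a hydrogen moves in this step.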